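`O=C(C(F)(F)F)[CH2:5][CH2:1][O:2][CH:7]=[O:8]`

A: Take the ring of six atoms H5, C5, C1, O2, C7 and O8 in `O=C(C(F)(F)F)[CH2:5][CH2:1][O:2][CH:7]=[O:8]>>[OH:8][CH:7]=[O:2].O=C(C(F)(F)F)[CH:5]=[CH2:1]`.

B: Walk me round it.

A: C5 carries H5 and the carbonyl group that bears the trifluoromethyl group. C1 is the methylene joined to C5 on one side and to O2 on the other. O2 is the ester oxygen, bound to C7, and C7 holds O8 by a double bond. H5 and O8 stand at the two ends of that chain, and the new bond H5-O8 closes the ring.

B: As drawn, from left to right, this step is an ester pyrolysis (syn elimination of an acid from a carboxylic or carbonic ester).

B: Name the bonds that change.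

A: H5-O8 forms, H5-C5 breaks, C1-O2 breaks. As drawn, C5-C1 rises to a double bond, O2-C7 rises to a double bond, and C7-O8 drops to a single bond. The two products are `O=CO` and `C=CC(=O)C(F)(F)F`. The path runs in one stage.

B: Then let us have the terms for the numbers.

A: The level is B3LYP-D3(BJ)/def2-SVP in the gas phase and the energies are given in electronic energy, unless something else is named; a barrier is counted from the minimum at the reactant end of the path. The bond orders are of Wiberg's kind, in the IAO basis and the charges are IAO charges.

B: Give me the three bonds H5-O8, H5-C5 and C1-O2 at a point near the start of the stretch in which they change.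

A: 2% into the stretch of the path in which the bonds change, the electronic energy at B3LYP-D3(BJ)/def2-SVP in the gas phase stands at 9.9 kcal/mol above the minimum at the reactant end of the path; H5-O8 is 1.80 Å long (bond order 0.05), H5-C5 is 1.10 Å long (0.84), C1-O2 is 1.46 Å long (0.91).

B: Where does the transition state lie?

A: The transition state lies at 38% of the stretch of the path in which the bonds change.

B: How high does it stand?

A: The path carries a 36.3 kcal/mol barrier in electronic energy above the minimum at the reactant end of the path at B3LYP-D3(BJ)/def2-SVP in the gas phase. Beside that stands a 40.1 kcal/mol barrier in electronic energy above the minimum at the reactant end of the path at ωB97M-V/def2-TZVP//B3LYP-D3(BJ)/def2-SVP in the gas phase.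

B: How far have the bonds come at the transition state?

A: The three forming and breaking bonds have made 59% of their change in bond order at the transition state, on average: by that measure (under 40% early, over 60% late) it is central; where it lies on the way, in per cent of the stretch, is another measure. The transition state is s-cis: the non-reacting carbonyl group on C5 has its oxygen on the same side of its bond to C5 as the forming double bond C5-C1.

B: Take H5-O8, H5-C5 and C1-O2 once more, at the close of the stretch.

A: 100% into the stretch of the path in which the bonds change, the electronic energy at B3LYP-D3(BJ)/def2-SVP in the gas phase stands at 18.7 kcal/mol above the minimum at the reactant end of the path; H5-O8 is 0.98 Å long (bond order 0.79), H5-C5 is 2.02 Å long (0.04), C1-O2 is 2.36 Å long (0.07). The point at 100% of that stretch is not the path's end: its energy stands 6.4 kcal/mol above the minimum at the product end of the path. The step carries a reaction energy in electronic energy between the minima at the two ends of the path at B3LYP-D3(BJ)/def2-SVP in the gas phase that comes to 12.3 kcal/mol.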